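Question: what happens to the atoms in `CC(=O)[C@@:4](C)([CH3:7])[S@@:6](C)=[O:2]>>CC(=O)[C:4](C)=[CH2:7].C[S:6][OH:2]`, and what barrier does this step carry?

The step drawn here, read from left to right, is a sulfoxide syn elimination.

In the reactant `CC(=O)C(C)(C)[S@@](C)=O`, C4 carries an acetyl group, the sulfur S6 and two methyl groups, one of them C7. S6 bears a further methyl group and the oxygen O2, and the two make up a sulfinyl group. H7 is one of the three hydrogens on C7. H7 passes from C7 to O2: H7-C7 breaks and H7-O2 forms. C4-S6 breaks, C7-C4 rises to a double bond, and S6-O2 drops to a single bond. The products are `[CH2:7]=[C:4](C)C(C)=O`, an enone whose alkene carbon C4 bears the acetyl group and a methyl group, and `C[S:6][OH:2]`, methanesulfenic acid, with S6 bound to a methyl group and to O2, and the former H7 on O2.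

One level serves throughout, B3LYP-D3(BJ)/def2-SVP, and the energies are electronic; a solvent model enters by single points alone, on the geometries optimised in the gas phase; the zero of every barrier is the reactant at its lowest located minimum. The barrier of this step is 21.1 kcal/mol in a conductor-like polarizable continuum model of acetonitrile, 20.6 kcal/mol in the SMD (solvation model based on density) continuum model of acetonitrile; that makes a shift of -0.5 kcal/mol. Among the steps counted for the class, 96 in all, this change of model moves the barrier by -0.8 kcal/mol in the median; -1.0 kcal/mol to -0.4 kcal/mol covers eight of ten steps; this step belongs to those counted and lies within that span. For a further step that belongs to this class, the estimate of the barrier in the SMD model of acetonitrile is the value in the conductor-like model of acetonitrile less 0.8 kcal/mol, in most cases within 0.4 kcal/mol, the span's greatest distance from the median; such a margin leaves each model's own error aside. Worked through for this step, 21.1 kcal/mol less 0.8 kcal/mol equals 20.3 kcal/mol, beside 20.6 kcal/mol computed in the SMD model of acetonitrile; the gap, 0.3 kcal/mol, lies inside the margin; without the 0.8 kcal/mol of the rule the gap is 0.5 kcal/mol.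

How often such an estimate holds was counted on some computed cases of the class; for further cases it may hold less often.

On the same geometries the more reliable ωB97M-V/def2-TZVP puts this step's gas-phase barrier 13.0 kcal/mol higher than B3LYP-D3(BJ)/def2-SVP does.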